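Notes to self, reading the drawing. The alkyne `[CH:8]#[C:7]C(C)(C)c1ccccc1F` ends in C8, the terminal carbon with its one hydrogen. C7, its other end, is bonded to a carbon that holds two methyl groups and a benzene ring, with a fluorine on the ring carbon next to the point of attachment. The partner is methanesulfenic acid, `C[S:3][OH:2]`: S3 carries one methyl group and O2, and O2 carries H2. With labels, the step is `CC(C)(c1ccccc1F)[C:7]#[CH:8].C[S:3][OH:2]>>CC(C)(c1ccccc1F)/[CH:7]=[CH:8]/[S@@:3](C)=[O:2]`.

The step drawn here, read from left to right, is a syn addition of a sulfenic acid to an alkyne over five centres, giving the vinyl sulfoxide.

Two bonds form and one breaks. C8-S3 forms, joining the sulfur to the terminal carbon. O2-H2 breaks, H2 passes to C7, and C7-H2 forms. C7-C8 is drawn triple in the alkyne and double in the product. The sulfur-oxygen bond is drawn single in the acid and double in the product, where O2 is bonded to S3 alone. In the product S3 is bonded to the methyl group, O2 and C8, and the drawing fixes one configuration at this sulfur. C7 bears the former H2 and the carbon with the two methyl groups and the ring; C8 bears S3 and its own hydrogen. Across C7-C8, S3 and that carbon are drawn trans, which places H2 and S3 on the same side.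

Every structure stays as optimised in the gas phase; a solvent model changes the energy alone; a barrier is counted from the separated molecules; every barrier here is an electronic energy at B3LYP-D3(BJ)/def2-SVP. In the gas phase this step's barrier is 8.5 kcal/mol; in a conductor-like polarizable continuum model of acetonitrile it is 11.1 kcal/mol; the shift with the change of medium is +2.6 kcal/mol. Taking the 338 counted steps of the class together, the median of the shifts is +3.0 kcal/mol, and +2.3 kcal/mol to +3.7 kcal/mol is the span of eight in ten; this step belongs to those counted and lies within that span. If a further step of this class is in question, the class's rule gives that step's barrier in the conductor-like model of acetonitrile as the one in the gas phase plus 3.0 kcal/mol, in most cases within 0.7 kcal/mol (so far does the span reach from its median); the margin takes up the spread of the shift: how near a continuum model comes to a real solvent is another matter. On the present step 8.5 kcal/mol plus 3.0 kcal/mol comes out at 11.5 kcal/mol; the calculation in the conductor-like model of acetonitrile gives 11.1 kcal/mol, and that leaves 0.4 kcal/mol, inside the margin; had nothing been added, 2.6 kcal/mol would lie between the two.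

How often such an estimate holds was counted on some computed cases of the class; for further cases it may hold less often.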